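The bromo member is drawn as `Br/[CH:3]=[CH:9]/[CH:6]=[CH2:5].C1CC1[CH:1]=[O:7]>>Br[C@H:3]1[CH:9]=[CH:6][CH2:5][C@@H:1](C2CC2)[O:7]1`, the hydrogen member as `[CH2:5]=[CH:6][CH:9]=[CH2:3].C1CC1[CH:1]=[O:7]>>C1CC1[C@@H:1]1[CH2:5][CH:6]=[CH:9][CH2:3][O:7]1`. The two reactions shown share their class: either one, taken from left to right as drawn, is a hetero-Diels-Alder reaction of a diene with a heterodienophile.

Both reactions have the same partner on the left-hand side: an aldehyde with its carbonyl group C1-O7 and a cyclopropyl ring on C1. The other molecule on that side is in each case a diene, a chain of the four carbons C3, C9, C6 and C5 with the double bonds C3-C9 and C5-C6. The right-hand side is in each case a single molecule with a six-membered ring of O7, C3, C9, C6, C5 and C1. That ring contains two bonds absent from the left-hand side: C5-C1, a new bond between two carbons, and C3-O7, a new bond between carbon and oxygen. C1-O7 drops to a single bond, as do C3-C9 and C5-C6, and C6-C9 rises to a double bond. The one group that is changed is the substituent on C3: a bromine atom in the bromo member, a hydrogen atom in the hydrogen member. On the left-hand side this group stands on C3, a chain end of the diene and an atom whose bonds change. On the right-hand side it stands on the same atom, the ring carbon bonded to O7 and C9.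

Reactants and products keep their gas-phase structures, and the solvent model is applied to these in a single-point calculation; the four reaction energies are electronic energies, computed at B3LYP-D3(BJ)/def2-SVP; one definition serves both members: right-hand side less left-hand side, taken between the separate, relaxed molecules of the two sides; lower means further towards the negative; at 1.0 kcal/mol or less apart, two reaction energies are too close to call. The bromo member's reaction energy in the gas phase amounts to -28.6 kcal/mol, the hydrogen member's to -22.6 kcal/mol; the two differ by 6.0 kcal/mol, with the bromo member the lower. The bromo member has a reaction energy of -27.6 kcal/mol in a conductor-like polarizable continuum model of acetonitrile, the hydrogen member one of -20.5 kcal/mol, so that the bromo member lies 7.1 kcal/mol lower. Run the hydrogen member's reaction forwards and the bromo member's backwards, on paper: the energy of that exchange is the hydrogen member's reaction energy less the bromo member's. Between the gas phase and the conductor-like model of acetonitrile the shifts in reaction energy are +1.0 kcal/mol for the bromo member, +2.1 kcal/mol for the hydrogen member; the difference was +6.0 kcal/mol and becomes +7.1 kcal/mol: a change of 1.1 kcal/mol. For 479 pairs from 470 reactions of the class, 0.6 kcal/mol is the median size of a difference's change, 2.1 kcal/mol that of a reaction energy's shift; in eight pairs out of ten the change is 1.3 kcal/mol or less; of 337 pairs with a lower member in the gas phase, that member is still the lower in the conductor-like model of acetonitrile in 318, the other one in 1, and the call is too close in 18; this pair is part of that count. On a further pair from this class, the difference in the conductor-like model of acetonitrile can be put equal to the one in the gas phase, a rule that is off by 1.3 kcal/mol or less eight times out of ten; the lower member stays the lower in 318 of 337 pairs that can be ranked; the 0.6 kcal/mol of a difference compares with 2.1 kcal/mol for a reaction energy on its own: at least double; whether the continuum model is right in itself, these counts do not say. For this pair the rule is off by 1.1 kcal/mol, a miss within the 1.3 kcal/mol that covers eight pairs in ten; in the gas phase as in the conductor-like model of acetonitrile, the lower reaction energy belongs to the bromo member.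

How often such an estimate holds was counted on some computed cases of the class; for further cases it may hold less often.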